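`COC(=O)[C:7](S(C)(=O)=O)=[N+:5]=[N-:8].FC(F)(F)C[C:6]#[CH:4]`

The diazo carbon C7 of `COC(=O)[C:7](=[N+:5]=[N-:8])S(C)(=O)=O` bears two groups, an ester group and a methylsulfonyl group, and it is bonded to N5, which is bonded to the terminal N8. The alkyne `[CH:4]#[C:6]CC(F)(F)F` has two different ends: C4 carries a hydrogen, and C6 carries a trifluoroethyl group, a methylene with a trifluoromethyl group on it. Joining the two molecules closes a ring of five atoms, made of C7, N5, N8 and the two alkyne carbons, and two bonds form. The two ends of the alkyne can meet the two ends of the diazo unit in two ways. In the substituted carbon at nitrogen path, C7-C4 and N8-C6 form, as written in `COC(=O)[C:7](S(C)(=O)=O)=[N+:5]=[N-:8].FC(F)(F)C[C:6]#[CH:4]>>COC(=O)[C@@:7]1(S(C)(=O)=O)[N:5]=[N:8][C:6](CC(F)(F)F)=[CH:4]1`, and the product is `COC(=O)[C@:7]1(S(C)(=O)=O)[CH:4]=[C:6](CC(F)(F)F)[N:8]=[N:5]1`. In the substituted carbon at carbon path, C7-C6 and N8-C4 form, and the product is `COC(=O)[C@:7]1(S(C)(=O)=O)[N:5]=[N:8][CH:4]=[C:6]1CC(F)(F)F`. The two paths share the remaining changes: C7-N5 drops to a single bond, and the triple bond of the alkyne ends as a double bond in the ring.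

From these structures the forecaster reasoned that the ester group and the methylsulfonyl group would drain C7 and make the diazo compound a poor donor. It reasoned that the main orbital interaction would run from the occupied pi orbital of the alkyne into the empty orbital of the dipole. The forecaster expected that this empty orbital would be concentrated on C7, which is probably mistaken, since in such a diazo compound the orbital lies mainly on the nitrogens, with N8 as the electrophilic end. It thought that the occupied orbital would be polarized toward C4, and that C7-C4 would be the favoured new bond. The forecaster argued that C6 with its trifluoroethyl group would meet trouble from the two groups on C7, and that the slender N8 would spare it this. The forecaster expected that the substituted carbon at nitrogen path would have the lower barrier, and it guessed a definite gap between the two barriers.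

Energies are given in electronic energy at ωB97M-V/def2-TZVP//B3LYP-D3(BJ)/def2-SVP in the gas phase, unless something else is named, and a barrier is counted from the separated molecules. The blind forecast that the substituted carbon at nitrogen path would have the lower barrier does not hold: the barrier in electronic energy above the separated molecules at ωB97M-V/def2-TZVP//B3LYP-D3(BJ)/def2-SVP in the gas phase on the substituted carbon at carbon path, 18.8 kcal/mol, is lower than that on the substituted carbon at nitrogen path, 20.3 kcal/mol. On the size of the gap, the blind forecast of 3.0 kcal/mol for the gap by which the substituted carbon at nitrogen path would lie below the other, both barriers taken in electronic energy above the separated molecules at ωB97M-V/def2-TZVP//B3LYP-D3(BJ)/def2-SVP in the gas phase, came out 4.5 kcal/mol too large.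

Both paths run through a transition state in which the reacting atoms form a ring of five atoms, and the ester carbonyl group is s-trans to the reacting C7-N5 double bond in both. One optimised saddle point has C7-C4 at 2.19 Å and N8-C6 at 2.26 Å at the transition state of the substituted carbon at nitrogen path. The other has C7-C6 at 2.28 Å and N8-C4 at 2.15 Å at the transition state of the substituted carbon at carbon path. The substituted carbon at carbon path is favoured over the substituted carbon at nitrogen path, of the paths computed. In the calculation, the barrier in electronic energy above the separated molecules at ωB97M-V/def2-TZVP//B3LYP-D3(BJ)/def2-SVP in the gas phase of the substituted carbon at carbon path lies 1.5 kcal/mol below that of the substituted carbon at nitrogen path.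

What sets the two saddle points apart can now be taken one question at a time, beginning with how far each has come. Here bond orders are Wiberg bond orders in the IAO basis and charges are IAO charges, at B3LYP-D3(BJ)/def2-SVP. On position along the path, the transition state is early in both paths. For the two new bonds of the second path, at the transition state of the substituted carbon at carbon path, N8-C4 and C7-C6 are about equally far along.

Next comes the charge at the diazo carbon: the charge on C7 at the transition state of the substituted carbon at nitrogen path, -0.25 e, is more positive than that at the transition state of the substituted carbon at carbon path, -0.28 e. On the alkyne, the terminal carbon and the substituted carbon of the one structure show a charge of -0.22 e on C4 at the transition state of the substituted carbon at nitrogen path and a charge of -0.05 e on C6. In the other structure, the same two carbons show a charge of -0.20 e on C4 at the transition state of the substituted carbon at carbon path and a charge of -0.04 e on C6.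

The two ring products are the next point of comparison: the reaction energy in electronic energy between the separate, relaxed molecules of the two sides at ωB97M-V/def2-TZVP//B3LYP-D3(BJ)/def2-SVP in the gas phase on the substituted carbon at nitrogen path, -48.9 kcal/mol, and that on the substituted carbon at carbon path, -49.1 kcal/mol, are about the same. For the level of the geometries, the barrier in electronic energy above the separated molecules at B3LYP-D3(BJ)/def2-SVP in the gas phase on the substituted carbon at carbon path, 11.1 kcal/mol, is lower than that on the substituted carbon at nitrogen path, 14.7 kcal/mol.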